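Reading `COC(OC)[CH:8]=[O+:3][BH3-:5]>>COC(OC)[CH2:8][O:3][BH2:5]` from the left, the groups at the reacting atoms come straight off the drawing: C8 carries one hydrogen and a neighbouring carbon with two methoxy groups, O3 is double-bonded to C8, and B5 is bonded to O3 and to three hydrogens, H5 among them. As drawn, from left to right, this step is a hydride shift from boron to carbon in the Lewis adduct of a borane and a carbonyl compound. The molecule on the left is dimethoxyacetaldehyde with borane on its oxygen, drawn with a formal positive charge on O3 and a formal negative charge on B5. The molecule on the right carries no formal charges: a dimethoxyethyl group is bonded through C8 to O3, and O3 is bonded to B5, which has two hydrogens. H5-C8 is the new bond, and C8 now has two hydrogens. B5-H5 is lost. C8-O3 drops to a single bond. One set of geometries, optimised at B3LYP-D3(BJ)/def2-SVP, serves both levels; electronic energies in the gas phase are used throughout; reaction energies are differences between the reactant and the product, each at its lowest located minimum. For this step the calculation gives a reaction energy of -42.6 kcal/mol at B3LYP-D3(BJ)/def2-SVP and of -41.0 kcal/mol at B3LYP-D3(BJ)/def2-TZVP; that is a shift of +1.6 kcal/mol. Among the 253 steps counted for this class, the shift has its median at +1.1 kcal/mol; +0.3 kcal/mol to +1.5 kcal/mol holds eight of ten; this step, one of those counted, lies over that span. As to a further step of the class, add 1.1 kcal/mol to the value at B3LYP-D3(BJ)/def2-SVP, and the result estimates its reaction energy at B3LYP-D3(BJ)/def2-TZVP, with a margin of 0.8 kcal/mol, as far as that span reaches from the median; the margin tells how well the one level can stand in for the other in this class, not how accurate either is. Worked on this step, -42.6 kcal/mol plus 1.1 kcal/mol makes -41.5 kcal/mol, where B3LYP-D3(BJ)/def2-TZVP gives -41.0 kcal/mol, a gap of 0.5 kcal/mol, inside the margin; since the margin is the span's longer side, a step beyond the end nearer the median can still lie inside it.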